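Which bonds must be made and broken in `CC[C:9]#[N+:2][N-:6]C.C1[CH:3]=[CH:1]1>>CC[C:9]1=[N:2][N:6](C)[C@H:1]2C[C@@H:3]12`, and how does this step stand in its class?

The step drawn here, read from left to right, is a 1,3-dipolar cycloaddition of a nitrile imine to an alkene.

C9-C3 and N6-C1 are the two new bonds, and no bond is gone outright. C3-C1 drops to a single bond, and C9-N2, drawn triple in the left-hand molecule, is drawn double in the product. That open-chain partner is neutral overall, with a formal positive charge on N2 and a formal negative charge on N6; C9 carries an ethyl group and N6 a methyl group. The other partner is cyclopropene, a three-membered ring with C3 and C1 as its alkene carbons, each bearing one hydrogen, and a methylene group as its third member. The product is an uncharged bicycle: a five-membered ring of C9, N2, N6, C1 and C3 shares C3-C1 with a three-membered ring completed by the methylene group.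

The comparison is of electronic energies in the gas phase; only the level of the energy changes: the geometries are those of B3LYP-D3(BJ)/def2-SVP; by reaction energy is meant the difference between the separate, relaxed molecules of the two sides. This step's reaction energy reads -85.5 kcal/mol at B3LYP/def2-SVP and -92.0 kcal/mol at B3LYP-D3(BJ)/def2-SVP; the shift is -6.5 kcal/mol. Within the class, over 323 counted steps, shifts run from -9.2 kcal/mol to -5.6 kcal/mol in eight cases of ten, with a median of -7.1 kcal/mol; this step, one of those counted, lies inside that span. For a further step of this class, its reaction energy at B3LYP/def2-SVP less 7.1 kcal/mol stands for the one at B3LYP-D3(BJ)/def2-SVP; the margin is 2.1 kcal/mol, that span's farthest reach from its median; the margin is on the shift between the two levels alone, not on how accurate either level is. Applied to this step, the rule turns -85.5 kcal/mol into -92.6 kcal/mol (less 7.1 kcal/mol); at B3LYP-D3(BJ)/def2-SVP the calculation gives -92.0 kcal/mol, 0.6 kcal/mol away, inside the margin.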